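In `C=CC[N+:1](=[CH2:4])[O-:6].COC[CH:8]=[CH2:3]>>C=CC[N:1]1[CH2:4][CH2:3][C@H:8](COC)[O:6]1` the bonds to make are C4-C3 and O6-C8.

As drawn, from left to right, this step is a 1,3-dipolar cycloaddition of a nitrone to an alkene.

Nothing on the drawing is cut outright, but two double bonds are gone on the product side: C4-N1 drops to a single bond and C3-C8 drops to a single bond. The left-hand molecule is the nitrone. Its N1 carries a formal plus charge, a double bond to the methylene carbon C4, a single bond to O6 and an allyl group, and O6 carries the formal minus charge. The right-hand molecule is allyl methyl ether, a terminal alkene with C3 as its methylene end and C8 as its inner carbon. C8 bears one hydrogen and the methoxymethyl group. The product is one neutral molecule built on a saturated five-membered ring that runs N1, C4, C3, C8, O6 and back to N1. The allyl group stands on N1, which has no formal charge here, and O6, uncharged as well, links N1 to C8. C8 now holds four different groups: hydrogen, methoxymethyl, O6 and C3. The product is drawn with a defined configuration at C8.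

Each reaction energy is taken between the separate, relaxed molecules of the two sides; the geometries come from B3LYP-D3(BJ)/def2-SVP and stay the same at both levels; the comparison is of electronic energies in the gas phase. At B3LYP-D3(BJ)/def2-SVP this step's reaction energy is -35.6 kcal/mol; at B3LYP-D3(BJ)/def2-TZVP it is -27.3 kcal/mol: the reaction energy shifts by +8.3 kcal/mol. Within the class, over 482 counted steps, the shift has its median at +7.3 kcal/mol; +6.2 kcal/mol to +8.4 kcal/mol holds eight of ten; this step is among those counted and lies inside that span. With a further step of this class in hand, the estimate of the reaction energy at B3LYP-D3(BJ)/def2-TZVP is the value at B3LYP-D3(BJ)/def2-SVP plus 7.3 kcal/mol; 1.1 kcal/mol is the margin (how far that span reaches from its median); such a margin covers the move from one level to the other and says nothing of the error left at the second. Applied to this step, the rule turns -35.6 kcal/mol into -28.3 kcal/mol (plus 7.3 kcal/mol), against -27.3 kcal/mol at B3LYP-D3(BJ)/def2-TZVP, 1.0 kcal/mol away, inside the margin.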